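`CC(C)(C)[N+:8]([B-:5](F)(F)[CH2:4][CH:2]=[CH2:6])=[CH2:7]`

What happens to this boron-to-carbon shift when the group on N8 is tert-butyl in place of isopropyl?

That group is the single change between the two structures; every other atom is the same. Take the tert-butyl reaction as drawn: `CC(C)(C)[N+:8]([B-:5](F)(F)[CH2:4][CH:2]=[CH2:6])=[CH2:7]>>CC(C)(C)[N:8]([B:5](F)F)[CH2:7][CH2:6][CH:2]=[CH2:4]`. The isopropyl member starts from `C=CC[B-](F)(F)[N+](=C)C(C)C` and runs through the same bond changes.

Read the drawing atom by atom. N8 carries the varied group, a double bond to C7, and a single bond to B5. B5 carries two fluorine atoms and a three-carbon chain, attached at C4, with C2 in the middle and C6 at the end. C6-C7 forms and C4-B5 breaks in the same step. C6-C2 drops to a single bond, C2-C4 rises to a double bond, and N8-C7 drops to a single bond. The formal charges on N8 and B5 are gone in the product, `C=CCCN(B(F)F)C(C)(C)C`.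

The varied group therefore sits on an atom next to C7, where the new bond forms, and next to B5, where a bond breaks. Three questions are open. What does the change do to the barrier? What happens at each of the two bonds at the transition state? Where does each reaction end?

Begin with the barrier. Throughout, energies are given in electronic energy at ωB97M-V/def2-TZVP//B3LYP-D3(BJ)/def2-SVP in the gas phase and a barrier is counted from the reactant at its lowest located minimum, unless something else is named. In the calculation, from the isopropyl member to the tert-butyl member the barrier in electronic energy above the reactant at its lowest located minimum at ωB97M-V/def2-TZVP//B3LYP-D3(BJ)/def2-SVP in the gas phase goes up by 1.8 kcal/mol, from 16.8 kcal/mol to 18.6 kcal/mol.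

Now look at each transition state. In the tert-butyl member the reacting atoms form a ring of six atoms, in a boat shape, and in the isopropyl member they form a ring of six atoms, in a boat shape. The group on N8 stands next to C7. The bond to ask about next is C6-C7, then C4-B5. As a note on the scheme, the bond orders are of Wiberg's kind, in the IAO basis and the charges are IAO charges, at B3LYP-D3(BJ)/def2-SVP. How far has each bond come? C6-C7 and C4-B5 are about equally far along at the transition state of the isopropyl member, and C4-B5 and C6-C7 are about equally far along at the transition state of the tert-butyl member. Along the path, the transition state is central in both members.

What about the distances and charges at the reacting atoms? Here the two members are about the same in the C6-C7 distance, the C4-B5 distance, the charge on C6, the charge on C4, the charge on B5 and the charge on C7, all at the transition state.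

Then the end of the step. The reaction energy in electronic energy between the reactant and the product, each at its lowest located minimum at ωB97M-V/def2-TZVP//B3LYP-D3(BJ)/def2-SVP in the gas phase for the tert-butyl member, -22.4 kcal/mol, is higher than that for the isopropyl member, -25.1 kcal/mol.

How far does the barrier hang on the method? The barrier in electronic energy above the reactant at its lowest located minimum at B3LYP-D3(BJ)/def2-SVP in the gas phase for the isopropyl member, 12.5 kcal/mol, is lower than that for the tert-butyl member, 13.9 kcal/mol.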